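`C[Se:3]c1ccco1.CC(C)[C:4](=[O:1])[O:8][OH:7]`

Let me start with the atoms. Se3 is bonded to a methyl group and to a furan ring, a ring of five atoms with one oxygen. Se3 sits on the ring carbon next to that ring oxygen. The other molecule has an isopropyl group on C4. C4 is double-bonded to O1 and single-bonded to O8. O8 is bonded to O7, and O7 carries H7. Those are the reacting atoms. I write the step out: `C[Se:3]c1ccco1.CC(C)[C:4](=[O:1])[O:8][OH:7]>>C[Se@:3](c1ccco1)=[O:7].CC(C)[C:4]([OH:1])=[O:8]`.

The step drawn here, read from left to right, is an oxidation of a selenide to the selenoxide by a peracid.

Now I read the change off the drawing. Two bonds form: Se3-O7 and H7-O1. Two bonds break: O7-H7 and O7-O8. C4-O1 drops to a single bond. O8-C4 rises to a double bond. In the drawn product Se3 bears the methyl group, the furan ring and O7. The other product is a carboxylic acid, with the former H7 on O1. The furan ring is drawn alike on both sides.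

I take the saddle point and the minima on both sides as optimised at B3LYP-D3(BJ)/def2-SVP. Every other level is a single point on those geometries. I have three questions. How high is the barrier at the level of the geometry? What does each of the other levels give for this saddle point? How far does each shift stand?

Unless the sentence names something else, read every energy as electronic energy at B3LYP-D3(BJ)/def2-SVP in the gas phase and every barrier as measured from the complex of the two partners.

I begin with the level of the geometry. The step carries a barrier of 14.2 kcal/mol in electronic energy above the complex of the two partners at B3LYP-D3(BJ)/def2-SVP in the gas phase.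

I keep the geometries and change the basis set. This saddle point stands at a barrier of 13.2 kcal/mol in electronic energy above the complex of the two partners at B3LYP-D3(BJ)/6-31G(d)//B3LYP-D3(BJ)/def2-SVP in the gas phase. I take the next basis set. The step now has a barrier of 10.6 kcal/mol in electronic energy above the complex of the two partners at B3LYP-D3(BJ)/def2-TZVP//B3LYP-D3(BJ)/def2-SVP in the gas phase. I keep that basis set and take the last level. There the calculation finds a barrier of 22.5 kcal/mol in electronic energy above the complex of the two partners at ωB97M-V/def2-TZVP//B3LYP-D3(BJ)/def2-SVP in the gas phase.

Now the two ends of the path. How far apart are the minima? The level of the geometry yields a reaction energy that comes to -32.4 kcal/mol in electronic energy between the minima at the two ends of the path at B3LYP-D3(BJ)/def2-SVP in the gas phase. The next basis set brings a reaction energy that comes to -30.0 kcal/mol in electronic energy between the minima at the two ends of the path at B3LYP-D3(BJ)/6-31G(d)//B3LYP-D3(BJ)/def2-SVP in the gas phase. After it I read a reaction energy that comes to -37.6 kcal/mol in electronic energy between the minima at the two ends of the path at B3LYP-D3(BJ)/def2-TZVP//B3LYP-D3(BJ)/def2-SVP in the gas phase. The last level yields a reaction energy that comes to -35.1 kcal/mol in electronic energy between the minima at the two ends of the path at ωB97M-V/def2-TZVP//B3LYP-D3(BJ)/def2-SVP in the gas phase.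

Back to the barrier, with the level of the geometry as my reference. What separates B3LYP-D3(BJ)/def2-TZVP from it? Set against B3LYP-D3(BJ)/def2-SVP, B3LYP-D3(BJ)/def2-TZVP//B3LYP-D3(BJ)/def2-SVP lowers the barrier, counted from the complex of the two partners, by 3.6 kcal/mol; both barriers are in electronic energy in the gas phase. And ωB97M-V/def2-TZVP? Set against B3LYP-D3(BJ)/def2-SVP, ωB97M-V/def2-TZVP//B3LYP-D3(BJ)/def2-SVP raises the barrier, counted from the complex of the two partners, by 8.3 kcal/mol; both barriers are in electronic energy in the gas phase.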